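Question: for the step `C[c:4]1[n:1][n:7][cH:10][n:3][n:9]1.C[Se][CH:8]=[CH2:2]>>C[Se][C@H:8]1[C@@:4]2(C)[N:1]=[N:7][C@H:10]([N:3]=[N:9]2)[CH2:2]1`, how high is the barrier and what does the saddle point look like?

The forecaster could see the two structures, the bonds that change, the level, the medium and the question; it could see no number of the calculation.

The step drawn here, read from left to right, is a Diels-Alder reaction of an azine with an alkene.

Partner A is `C[c:4]1[n:1][n:7][cH:10][n:3][n:9]1`, which bears N1, N3, C4, N7, N9 and C10, and partner B is `[CH2:2]=[CH:8][Se]C`, which bears C2 and C8. In partner A the six ring atoms run C4, N1, N7, C10, N3, N9 and back to C4. C4 carries a methyl group and C10 carries a hydrogen. In partner B, C8 carries the methylseleno group and C2 is the methylene end. Two bonds form, C4-C8 and C10-C2, so C4 and C10 become the bridgeheads of a bicyclic product. Three bridges then link these two carbons: one through N1-N7, one through N9-N3 and one through C8-C2. C8-C2 drops to a single bond. C4-N1, C4-N9, N3-C10 and N7-C10 each drop to a single bond. N1-N7 and N9-N3 each rise to a double bond.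

From these structures the forecaster reasoned that the ring with four nitrogens would be very poor in electrons. It reasoned that the methylseleno group would act as a donor and would bring the filled orbital of the alkene closer to the empty orbital of the ring. The forecaster expected that donor to polarise the alkene and make C2 the nucleophilic end. It judged C10 the more electrophilic ring carbon since that carbon carried no methyl donor. The forecaster concluded that C10-C2 would be considerably more advanced than C4-C8 at the transition state. It argued that C4-C8 would trail because that bond had to bring the methyl group and the selenium group toward one another. The forecaster reasoned that a strongly exothermic step with a good donor would have an early transition state with long forming bonds. It thought that the methyl group on C4 would raise the barrier a little and that the selenium donor would compensate.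

Now the calculation. The path has a single stage. The optimised structure has a single imaginary frequency of 502i cm-1. Of the stretching of the two forming bonds in the imaginary mode, C10-C2 makes up 74%.

Turning to the geometry, the calculation places C10-C2 at 1.97 Å at the transition state, and the forecast of 2.15 Å for C10-C2 is 0.18 Å longer than the calculated value. For the other new bond the structure shows C4-C8 at 2.37 Å. The forecast of 2.55 Å for C4-C8 is 0.18 Å longer than the calculated value. Next come C10-C2 at 1.55 Å at the product end of the path and C4-C8 at 1.57 Å.

The bond orders come next, and the charges are IAO charges and the bond orders are of Wiberg's kind, in the IAO basis, at B3LYP-D3(BJ)/def2-SVP. The two new bonds carry a bond order of 0.48 for C10-C2 at the transition state and a bond order of 0.26 for C4-C8. C10-C2 has made 50% of its change in bond order, while C4-C8 has made 28% of its change in bond order. The two forming bonds have made 39% of their change in bond order on average. The blind forecast that the transition state would be early holds: the saddle point is early.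

The calculation adds a synchronicity of 0.72 at the transition state, and along the path C10-C2 changes before C4-C8. In the ring the two nitrogen pairs stand at a bond order of 1.60 for N1-N7 at the transition state and a bond order of 1.59 for N9-N3, and the carbon pair of partner B stands at a bond order of 1.45 for C8-C2. Between the partners, partner B has given up 0.18 e of charge at the transition state, and partner A has taken up 0.18 e of charge at the transition state.

That leaves the energies. What follows is electronic energy at ωB97M-V/def2-TZVP on geometries from B3LYP-D3(BJ)/def2-SVP in the gas phase wherever nothing else is named, with each barrier counted from the separated molecules. Between the two sides of the step the calculation has a reaction energy of -24.9 kcal/mol in electronic energy between the separate, relaxed molecules of the two sides at ωB97M-V/def2-TZVP//B3LYP-D3(BJ)/def2-SVP in the gas phase. For the climb itself it reports a barrier in electronic energy above the separated molecules at ωB97M-V/def2-TZVP//B3LYP-D3(BJ)/def2-SVP in the gas phase that comes to 14.7 kcal/mol. The blind forecast of 17.0 kcal/mol for the barrier in electronic energy above the separated molecules at ωB97M-V/def2-TZVP//B3LYP-D3(BJ)/def2-SVP in the gas phase lies 2.3 kcal/mol over the calculated value.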